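The forecaster thought the separated charges on nearby atoms would be very poorly supported in this reaction as drawn: `CC[N@@H+:7](Cc1ccc(Nc2nc(C)cs2)cc1)[C@@:4](Oc1ccccc1)(OC(C)(C)C)[O-:6].c1cc[c:2](=[O:3])[nH:1]c1>>c1cc(ccc1)O[C@:4]([N:7](CC)Cc1ccc(cc1)Nc1nc(cs1)C)(OC(C)(C)C)[OH:6].[OH:3][c:2]1cccc[n:1]1`.

In kind, the step is a proton relay via 2-pyridone which converts a zwitterionic tetrahedral adduct into the neutral form.

In the substrate, N7 is positively charged and bears H7, and O6 carries the negative charge. N7 and O6 are both bonded to C4, which also carries a phenoxy group and a tert-butoxy group. The pyridone holds H1 on N1, and O3 sits on C2, next to N1. In the products the former H1 sits on O6 and the former H7 sits on O3. Two bonds form, O6-H1 and H7-O3. Two break, N7-H7 and N1-H1.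

The forecaster reasoned that O6 should be a very strong base and N7-H7 a strong acid. The forecaster argued that neutralising the charges should release more energy than the change of the pyridone to its hydroxy form would cost. The forecaster assumed that the contacts through H1 and H7 should be short in the reactants, so that little movement of the heavy atoms would be needed. The forecaster concluded that the barrier should be low. The forecaster reasoned that the pull of O6 on H1 would be the main event because O6 was the strongest base present. It pictured N1-H1 clearly stretched at the saddle point. O3 was thought to draw H7 toward it as negative charge built up on that oxygen. That proton should move less, leaving H7-O3 fairly long.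

Now to the calculation. Energies and structures were computed with OrbMol v2, a neural network potential. For the energies, the measure is gas-phase electronic energy, from the reactant-side minimum, unless noted; at the reactant end the molecules form one complex. The climb comes out as a barrier that comes to 8.0 kcal/mol. The blind guess of 3.0 kcal/mol for the barrier was 5.0 kcal/mol too low. A single starting conformer lies behind the barrier.

GFN2-xTB supplied the bond orders, of Wiberg's kind. Around H1, the transition state has an O6-H1 bond order of 0.67 at the saddle and an N1-H1 bond order of 0.19. Around H7, it has an N7-H7 bond order of 0.53 and an H7-O3 bond order of 0.35. Of the carbon-oxygen bonds, the same picture gives a C4-O6 bond order of 1.08 and an O3-C2 bond order of 1.30.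

The distances come next. On the substrate's oxygen, the saddle point has O6-H1 measuring 1.05 Å in the transition state, set against an O6-H1 distance of 1.00 Å at the path's product end. At the substrate's nitrogen, the reactants have N7-H7 at 1.04 Å at the path's reactant end, and the transition state has N7-H7 of length 1.21 Å at the saddle. The pyridone in the reactants shows N1-H1 of length 1.04 Å at the path's start, and the transition state shows an N1-H1 distance of 1.53 Å at the transition state. The guess of 1.25 Å for N1-H1 was 0.28 Å too short. Across the two nitrogens, N7-H7 in the transition state, 1.21 Å, is shorter than N1-H1, 1.53 Å. On the pyridone's oxygen, the transition state shows H7-O3 of length 1.31 Å in the transition state, and the product shows H7-O3 at 1.00 Å at the path's end. The blind guess of 1.45 Å for H7-O3 in the transition structure proved 0.14 Å too long. The potential was built to copy ωB97M-V/def2-TZVPD. To match DFT on steps of this kind, the energy of the saddle point was lowered by three tenths of a kcal/mol.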